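Which bonds have to be made and broken in `CO[C:3]1=[C:4](c2ccco2)[C@H:7]2CC[C@@H:9]1[C:1]2=[O:2]>>CO[C:3]1=[CH:9]CC[CH:7]=[C:4]1c1ccco1.[C-:1]#[O+:2]`, and between which labelled atoms?

The bonds C7-C1 and C9-C1 have to be broken, and the drawing shows no new bond between atoms that start apart. As drawn, from left to right, this step is a cheletropic loss of carbon monoxide from a cyclic ketone to a diene.

The reactant is a bicyclic ketone. Its six-membered carbocycle runs through C3, C4, C7, two methylene carbons and C9, and the carbonyl carbon C1 bridges C7 and C9. Each of these two bridgehead carbons bears one hydrogen. C1 is bonded to C7, C9 and its carbonyl oxygen O2. C3 and C4 share the double bond of the reactant. C3 bears a methoxy group, and C4 bears a furan ring, attached through the furan carbon next to the ring oxygen.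

In the product diene, the six-membered ring has lost its bridge. C7-C4 rises to a double bond, C3-C9 rises to a double bond, and C4-C3 drops to a single bond, which now joins the two double bonds of the diene. The second product is carbon monoxide, made up of C1 and O2. C1-O2, drawn double in the ketone, is drawn triple in this molecule, with a formal negative charge on C1 and a formal positive charge on O2.

Barriers are told in electronic energy, at B3LYP-D3(BJ)/def2-SVP; barriers are heights above the reactant at its lowest located minimum; every structure stays as optimised in the gas phase; a solvent model changes the energy alone. For this step a barrier of 34.2 kcal/mol in the gas phase stands beside one of 36.5 kcal/mol in a conductor-like polarizable continuum model of acetonitrile: a change of +2.3 kcal/mol. Across the 453 steps counted in this class, this change of medium moves the barrier by +1.9 kcal/mol in the median; +1.0 kcal/mol to +2.4 kcal/mol covers eight of ten steps; this step belongs to those counted and lies within that span. Turning to a further step of this class, the barrier in the gas phase plus 1.9 kcal/mol serves as the estimate of the one in the conductor-like model of acetonitrile, the margin being 0.9 kcal/mol, the span's greatest distance from the median; the margin takes up the spread of the shift: how near a continuum model comes to a real solvent is another matter. For the step at hand, 34.2 kcal/mol plus 1.9 kcal/mol gives 36.1 kcal/mol; computed in the conductor-like model of acetonitrile, the barrier is 36.5 kcal/mol; the two lie 0.4 kcal/mol apart, inside the margin; had nothing been added, 2.3 kcal/mol would lie between the two.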